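How high is the barrier of the step `CC[C:5]#[N+:6][N-:1]C.C[C:8]#[C:4]C=O>>CC[c:5]1[n:6][n:1](C)[c:8](C)[c:4]1C=O`, and what does its transition state look like? All the forecaster had in front of it were the structures, the bonds that change, the level, the medium and the question. No number of the calculation was open to it. The step drawn here, read from left to right, is a 1,3-dipolar cycloaddition of a nitrile imine to an alkyne. Partner A is `CC[C:5]#[N+:6][N-:1]C`, which bears N1, C5 and N6, and partner B is `C[C:8]#[C:4]C=O`, which bears C4 and C8. Partner A carries an ethyl group on C5 and a methyl group on N1. In partner B, C8 bears a methyl group and C4 bears the aldehyde group. As drawn, C5-C4 and N1-C8 form. The product holds a ring of five atoms.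

The forecaster reasoned that both new bonds would form in one transition state to unequal extents. The forecaster judged C5 to be the nucleophilic end of the dipole and mistook C4 for the alkyne carbon made electron-poor by the aldehyde group, though that is in fact the β carbon, C8. It reasoned from its premise that attack of C5 on C4 would drive the approach and that C5-C4 should be clearly the shorter of the two distances. By the same mistake, the forecaster thought C8 less electrophilic than C4, when the reverse is true, and expected N1-C8 to stay long.

For the height of the step, the forecaster reasoned that a small frontier orbital gap between the dipole and the alkyne should help the addition. Against this it expected a cost from lost rotational freedom on the way from the complex to the cyclic transition state. It expected the methyl group on C8 to press against the incoming nitrogen. It thought the placing of the aldehyde group away from N1 less favourable than the other orientation. The forecaster inferred from this balance a single figure for the free-energy barrier above the complex. The forecaster reasoned that two strong new bonds would make the step strongly exergonic and that the transition state should be early, with long forming bonds and little bending of either partner.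

The answer starts with the shape of the path and its height. The path runs in one stage. For all energies here, unless the sentence names something else, read every energy as free energy (harmonic, 1 M) at ωB97M-V/def2-TZVP on geometries from B3LYP-D3(BJ)/def2-SVP in the gas phase and every barrier as measured from the complex of the two partners. The calculation gives a barrier of 11.0 kcal/mol at ωB97M-V/def2-TZVP//B3LYP-D3(BJ)/def2-SVP in the gas phase, in free energy (harmonic, 1 M), above the complex of the two partners. The blind forecast of 17.0 kcal/mol for the barrier in free energy (harmonic, 1 M) above the complex of the two partners at ωB97M-V/def2-TZVP//B3LYP-D3(BJ)/def2-SVP in the gas phase proved 6.0 kcal/mol too high.

The next question concerns the geometry of the saddle point. The optimised structure has C5-C4 at 2.49 Å at the transition state. The forecast of 2.20 Å for C5-C4 proved 0.29 Å too short. The other new bond comes out as N1-C8 at 2.20 Å. The forecast of 2.50 Å for N1-C8 proved 0.30 Å too long. The closed ring has C5-C4 at 1.44 Å at the product end of the path and N1-C8 at 1.35 Å. For the whole step, the computed result is a reaction energy of -103.5 kcal/mol at ωB97M-V/def2-TZVP//B3LYP-D3(BJ)/def2-SVP in the gas phase, in free energy (harmonic, 1 M), between the minima at the two ends of the path.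

Now the electronic side of the step. Turning to the frontier orbitals of the separate partners, the gap from the HOMO of partner B to the LUMO of partner A at B3LYP-D3(BJ)/def2-SVP, 7.1 eV, is larger than the gap from the HOMO of partner A to the LUMO of partner B at B3LYP-D3(BJ)/def2-SVP, 3.9 eV. Two further quantities describe the saddle point, and their definition comes here: the charges are IAO charges and the bond orders are of Wiberg's kind, in the IAO basis, at B3LYP-D3(BJ)/def2-SVP. On the transfer of charge between the partners, partner A has given up 0.17 e of charge at the transition state. Bond by bond, the bond order of N1-C8 at the transition state, 0.27, is larger than that of C5-C4, 0.15. Within the two partners stand C5-N6 with a bond order of 2.15 at the transition state, N6-N1 with a bond order of 1.40 and C4-C8 with a bond order of 2.45.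

The last question is how far the step has come at its transition state. C5-C4 has made 12% of its change in bond order, and N1-C8 has made 21% of its change in bond order. The two forming bonds have made 16% of their change in bond order on average. The blind forecast that the transition state would be early holds: the saddle point is early.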